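Start with what is drawn, and you can read a good deal off it: `COC(=O)[c:7]1[cH:3][cH:2]oc(=O)[cH:8]1.CO[C:9]#[CH:4]>>COC(=O)[C:7]1=[CH:3][C@H:2]2OC(=O)[C@@H:8]1[C:9](OC)=[CH:4]2`. On the left you have a six-membered ring that holds a ring oxygen and a lactone carbonyl. Which groups sit at the reacting atoms? C2 is bonded to the ring oxygen, and C8 is bonded to the lactone carbonyl carbon. C7, next to C8, carries the ester group. On the alkyne, C9 bears the methoxy group and C4 is the terminal carbon with its hydrogen.

The step drawn here, read from left to right, is a Diels-Alder reaction of a 2-pyrone with an alkyne.

What changes? Two bonds form, C8-C9 and C2-C4. In the product, both C7-C3 and C9-C4 are drawn as double bonds, and the lactone bridge links C2 to C8.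

How high should the climb be? Here is a blind forecast, told before you see any energy. The forecaster reasoned that the reaction would have to pay for disturbing the delocalisation of the lactone ring. It also expected an alkyne to be a somewhat poorer partner than a matched alkene. The forecaster judged the ring to be electron-poor through its lactone carbonyl and its ester group. The forecaster judged the alkyne to be electron-rich through its methoxy group. The forecaster concluded that this match would lower the barrier against that of an unactivated pair.

And the energy of the whole step? The forecaster argued that two sigma bonds replacing two pi bonds would be strongly favourable. It also expected the bridged bicyclic lactone and the lost delocalisation of the diene to take back part of that gain.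

Now to the calculation: the level is ωB97M-V/def2-TZVP//B3LYP-D3(BJ)/def2-SVP in the gas phase and the energies are given in electronic energy, unless something else is named; a barrier is counted from the separated molecules.

How high is the saddle point? The calculation finds a barrier of 20.5 kcal/mol in electronic energy above the separated molecules at ωB97M-V/def2-TZVP//B3LYP-D3(BJ)/def2-SVP in the gas phase. The blind forecast of 22.0 kcal/mol for the barrier in electronic energy above the separated molecules at ωB97M-V/def2-TZVP//B3LYP-D3(BJ)/def2-SVP in the gas phase was 1.5 kcal/mol too high, which counts as a hit.

What do other levels make of the same geometries? With the saddle point and the minima on both sides kept as optimised at B3LYP-D3(BJ)/def2-SVP, the barrier in electronic energy above the separated molecules in the gas phase comes to 16.7 kcal/mol at B3LYP-D3(BJ)/def2-SVP, 15.7 kcal/mol at B3LYP-D3(BJ)/6-31G(d), 18.2 kcal/mol at M06-2X/6-31G(d), 22.2 kcal/mol at ωB97X-D/6-311+G(d,p) and 20.5 kcal/mol at ωB97M-V/def2-TZVP. Two of these deserve a direct comparison with the level of the geometry. Going from B3LYP-D3(BJ)/def2-SVP to M06-2X/6-31G(d)//B3LYP-D3(BJ)/def2-SVP, in electronic energy in the gas phase, raises the barrier, counted from the separated molecules, by 1.5 kcal/mol. Next, going from B3LYP-D3(BJ)/def2-SVP to ωB97X-D/6-311+G(d,p)//B3LYP-D3(BJ)/def2-SVP, in electronic energy in the gas phase, raises the barrier, counted from the separated molecules, by 5.5 kcal/mol.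

And the medium? With acetonitrile, going from the gas phase to a conductor-like polarizable continuum model of acetonitrile at B3LYP-D3(BJ)/def2-SVP, in electronic energy, moves the barrier, counted from the separated molecules, by 0.9 kcal/mol, which counts as about the same, and going from the gas phase to the SMD (solvation model based on density) continuum model of acetonitrile at B3LYP-D3(BJ)/def2-SVP, in electronic energy, moves the barrier, counted from the separated molecules, by 0.2 kcal/mol, which counts as about the same. With toluene, going from the gas phase to a conductor-like polarizable continuum model of toluene at B3LYP-D3(BJ)/def2-SVP, in electronic energy, moves the barrier, counted from the separated molecules, by 0.5 kcal/mol, which counts as about the same, and going from the gas phase to the SMD (solvation model based on density) continuum model of toluene at B3LYP-D3(BJ)/def2-SVP, in electronic energy, moves the barrier, counted from the separated molecules, by 0.0 kcal/mol, which counts as about the same.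

Where does the step lead? The path shows a -46.0 kcal/mol reaction energy in electronic energy between the minima at the two ends of the path at ωB97M-V/def2-TZVP//B3LYP-D3(BJ)/def2-SVP in the gas phase. The same path shows a -41.9 kcal/mol reaction energy in electronic energy between the minima at the two ends of the path at B3LYP-D3(BJ)/def2-SVP in the gas phase. The separated molecules show a -52.1 kcal/mol reaction energy in electronic energy between the separate, relaxed molecules of the two sides at ωB97M-V/def2-TZVP//B3LYP-D3(BJ)/def2-SVP in the gas phase. The blind forecast of -24.0 kcal/mol for the reaction energy in electronic energy between the separate, relaxed molecules of the two sides at ωB97M-V/def2-TZVP//B3LYP-D3(BJ)/def2-SVP in the gas phase was 28.1 kcal/mol too high.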